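`C[N:5]=[N+:1]=[N-:4].C1CC[C:7](=[CH2:8])C1>>C[N:5]1[N:1]=[N:4][C:7]2(CCCC2)[CH2:8]1`

`C=C[N:5]=[N+:1]=[N-:4].C1CC[C:7](=[CH2:8])C1>>C=C[N:5]1[N:1]=[N:4][C:7]2(CCCC2)[CH2:8]1`

Taken from left to right as drawn, the one reaction is a 1,3-dipolar cycloaddition of an azide to an alkene and so is the other.

The single change between the two drawings is the group on N5: the methyl member carries a methyl group there, the vinyl member a vinyl group. Each left-hand side holds two molecules. One is the azide, a chain of the nitrogen atoms N5, N1 and N4, with a formal positive charge on N1 and a formal negative charge on N4. The other is the alkene, a ring of five carbon atoms in which the ring atom C7 is double-bonded to the methylene end C8. Each right-hand side holds one molecule. Its new bonds are N5-C8 and N4-C7. C8-C7 drops to a single bond, and N5-N1 drops to a single bond. The formal charges on N1 and N4 are gone. N5, N1, N4, C7 and C8 now make up a ring of five atoms, and C7 is a spiro centre shared with the carbon ring. The changed group stands directly on N5, an atom whose bonds change: on the left-hand side at the end of the azide chain, on the right-hand side in the new ring, between its bonds to N1 and C8. In the vinyl member, the group's carbon-carbon double bond begins at the carbon atom bonded to N5.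

Gas phase and electronic energy are common to the four reaction energies; at neither level is a structure relaxed again: reactants and products stand as optimised at B3LYP-D3(BJ)/def2-SVP; one definition serves both members: right-hand side less left-hand side, taken between the separate, relaxed molecules of the two sides; reaction energies are ranked with their signs, the more negative being the lower, and not ranked at 1.0 kcal/mol or less apart.

The reaction energies at B3LYP-D3(BJ)/def2-SVP are -29.6 kcal/mol (the methyl member) and -32.1 kcal/mol (the vinyl member): the vinyl member is lower in reaction energy by 2.5 kcal/mol.

The methyl member's reaction energy at B3LYP-D3(BJ)/def2-TZVP amounts to -23.0 kcal/mol, the vinyl member's to -25.7 kcal/mol, so that the vinyl member lies 2.7 kcal/mol lower.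

Run the vinyl member's reaction forwards and the methyl member's backwards, on paper: the energy of that exchange is the vinyl member's reaction energy less the methyl member's.

The step from B3LYP-D3(BJ)/def2-SVP to B3LYP-D3(BJ)/def2-TZVP changes the reaction energy of the methyl member by +6.6 kcal/mol and that of the vinyl member by +6.4 kcal/mol; the difference was -2.5 kcal/mol and becomes -2.7 kcal/mol: a change of 0.2 kcal/mol.

The count for this class covers 490 pairs built from 505 reactions: this change of level shifts a reaction energy by 6.8 kcal/mol and the difference within a pair by 0.4 kcal/mol, median sizes; in eight pairs out of ten the difference changes by at most 0.9 kcal/mol; a lower member is named at B3LYP-D3(BJ)/def2-SVP in 350 pairs; at B3LYP-D3(BJ)/def2-TZVP that member stays lower in 299, gives way in 1, and the call is too close in 50; that count includes this pair.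

For one more pair from the class, the difference at B3LYP-D3(BJ)/def2-TZVP can be put equal to the one at B3LYP-D3(BJ)/def2-SVP, a rule that is off by 0.9 kcal/mol or less eight times out of ten; the ranking is kept in 299 of 350 ranked pairs; one reaction energy alone shifts by 6.8 kcal/mol in the median, at least double the 0.4 kcal/mol of a difference; the counts compare one setting with the other and give no verdict on either level.

Held against that rule, this pair's difference changes by 0.2 kcal/mol, within the rule's 0.9 kcal/mol; the vinyl member stays the lower member, at B3LYP-D3(BJ)/def2-SVP and at B3LYP-D3(BJ)/def2-TZVP.

How often such an estimate holds was counted on some computed cases of the class; for further cases it may hold less often.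

The reaction energies are better taken from ωB97M-V/def2-TZVP, which on the same geometries gives -32.8 kcal/mol for the methyl member and -34.6 kcal/mol for the vinyl member.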